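`C[C:7](C[CH:3]([C:8](C)=O)[NH2:5])=[O:6]`

I start with the bonds. C8-C7 forms and O6-H5 forms. C3-C8 breaks and N5-H5 breaks. That is the whole ledger of made and broken bonds, and I read it off the labelled reaction `C[C:7](C[CH:3]([C:8](C)=O)[NH2:5])=[O:6]>>[H]/[N:5]=[CH:3]/C[C:7](C)([OH:6])[C:8](C)=O`.

Now the reactant, `C[C:7](C[CH:3]([C:8](C)=O)[NH2:5])=[O:6]`. C3 carries the amino group with N5 and H5, and it carries the acetyl carbon C8. One methylene further sits the ketone carbon C7 with its oxygen O6. In the product `[H]/[N:5]=[CH:3]/C[C:7](C)([OH:6])[C:8](C)=O` the acetyl group stands on C7. O6 now holds the former H5 as a hydroxyl group. C3-N5 rises to a double bond. C7-O6 drops to a single bond. So an acetyl group moves from one carbon to another, and a hydrogen moves from nitrogen to oxygen. The reacting atoms form a ring of six atoms at the transition state.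

I write down what is open. Does the carbon shift run in company with the hydrogen shift, or does one of them go on its own schedule? Where on the path does the transition state lie? How high is the climb?

I fix my terms. For all that comes, by bond order is meant the Wiberg bond order in the IAO basis, by charge the IAO charge. For the energies, what follows is electronic energy at B3LYP-D3(BJ)/def2-SVP in the gas phase wherever nothing else is named, with each barrier counted from the minimum at the reactant end of the path.

I begin at the reactant end and look at all four bonds at once. The distance from C8 to C7 and the distance from H5 to O6 are what I want to see. In the calculation, at 4% of the stretch of the path in which the bonds change the electronic energy at B3LYP-D3(BJ)/def2-SVP in the gas phase is 21.3 kcal/mol above the minimum at the reactant end of the path, with C8-C7 at 2.48 Å (bond order 0.03), O6-H5 at 1.94 Å (0.04), C3-C8 at 1.77 Å (0.81), N5-H5 at 1.02 Å (0.87).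

I go on to the top. I want its place on the path. As computed, the transition state lies at 56% of the stretch of the path in which the bonds change. By that measure, judged by how far the bond changes have come, the transition state is central. Now the height. The saddle point stands for a 57.3 kcal/mol barrier in electronic energy above the minimum at the reactant end of the path at B3LYP-D3(BJ)/def2-SVP in the gas phase. On the same geometries the second level gives a 64.3 kcal/mol barrier in electronic energy above the minimum at the reactant end of the path at ωB97M-V/def2-TZVP//B3LYP-D3(BJ)/def2-SVP in the gas phase.

I move past the top. The thing to watch now is H5, between N5 and O6. I also keep an eye on the acetyl carbon and its two carbon partners. On this side of the saddle, at 74% of the stretch of the path in which the bonds change the electronic energy at B3LYP-D3(BJ)/def2-SVP in the gas phase is 46.7 kcal/mol above the minimum at the reactant end of the path, with C8-C7 at 1.82 Å (bond order 0.71), O6-H5 at 1.28 Å (0.43), C3-C8 at 2.44 Å (0.06), N5-H5 at 1.27 Å (0.46).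

H5 has two partners. How do its two bonds relate? The answer of the calculation is that along the path N5-H5 and O6-H5 change together.

That leaves the sequence of the carbon shift and the hydrogen shift. I take the breaking carbon-carbon bond and the new bond to oxygen as the pair to ask about. As for those two, along the path C3-C8 changes before O6-H5.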